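`C=C[N:8](N)[O:5][CH2:7]C`

C7-N8 has to form and C7-O5 has to break, in the rearrangement of one neutral molecule drawn as `C=C[N:8](N)[O:5][CH2:7]C>>C=C[N+:8](N)([O-:5])[CH2:7]C`. In this step a carbon-nitrogen bond forms and a carbon-oxygen bond breaks; the steps of its class, steps that start from one molecule, taken from two public data sets and computed anew, all share this pattern of bonds between the same elements. The class takes in which changing bonds share an atom and leaves out all else in a structure; in size the members go up to 10 non-hydrogen atoms. The reactant is an acyclic compound of seven non-hydrogen atoms, built around N8. N8 carries three substituents: a vinyl group, an amino group and O5. O5 is a divalent oxygen, bonded to N8 on one side and to C7 on the other, and it carries neither charge nor hydrogen. C7 is the methylene carbon of the ethyl group on O5, with two hydrogens and a methyl group as its other neighbours. N8 and O5 are directly bonded, so C7 stands two bonds away from N8, and the ethyl group has to pass to the adjacent atom. In the step C7-O5 breaks and C7-N8 forms. The product has the ethyl group on N8: with the new C7-N8 bond, N8 bears four substituents and a formal positive charge, and O5, now bonded to N8 alone, bears a formal negative charge. The two formal charges stand on adjacent atoms, and the molecule as a whole remains neutral. On geometries from B3LYP-D3(BJ)/def2-SVP throughout: electronic energies in the gas phase, with barriers from the minimum at the reactant end of the path. Between B3LYP-D3(BJ)/def2-SVP and ωB97M-V/def2-TZVP this step's barrier moves by -1.3 kcal/mol: from 75.9 kcal/mol to 74.6 kcal/mol. For that change the class's median is -0.6 kcal/mol over 120 steps computed alike; eight of ten lie between -2.1 kcal/mol and +3.6 kcal/mol; this step lies inside that span. Here the allowance outweighs the class's median move, -0.6 kcal/mol; take the barrier at B3LYP-D3(BJ)/def2-SVP of a next step computed alike and add the median of its class; the barrier at ωB97M-V/def2-TZVP should lie within 4.2 kcal/mol of that: eight of ten or more of the counted steps lay inside. This step's own barriers, 75.9 kcal/mol at B3LYP-D3(BJ)/def2-SVP and 74.6 kcal/mol at ωB97M-V/def2-TZVP, differ by 1.3 kcal/mol; the class's median added gives a sum of 75.3 kcal/mol, 0.7 kcal/mol away: within the allowance. The 120 steps counted include this step.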